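`CC[C@@:4]1(C2CC2)[CH2:1][C:2](=O)[O:6]1>>CC[C:4](C1CC1)=[CH2:1].O=[C:2]=[O:6]`

`CC[C@@:4]1(c2ccc(Cl)cc2)[CH2:1][C:2](=O)[O:6]1>>CC[C:4](c1ccc(Cl)cc1)=[CH2:1].O=[C:2]=[O:6]`

Taken from left to right as drawn, each of the two reactions is a loss of carbon dioxide from a beta-lactone ([2+2] cycloreversion to an alkene).

Same skeleton in both: the left-hand side is one molecule, a four-membered lactone ring with a carbonyl group on it, and the right-hand side is two molecules, an alkene and carbon dioxide. Labels for my later self, valid for both members: C4 is the ring carbon carrying the ethyl group, C1 the ring methylene, C2 the carbonyl carbon, O6 the ring oxygen. Gone on the right-hand side: C1-C2 breaks and C4-O6 breaks; these are opposite edges of the ring. New on the right-hand side: C1-C4 rises to a double bond, the alkene's, and O6-C2 rises to a double bond, the one that gives carbon dioxide beside the existing carbonyl. The one group that changes is the substituent on C4: a cyclopropyl ring in the cyclopropyl member, a 4-chlorophenyl ring in the 4-chlorophenyl member. It is bonded directly to C4, an atom whose bonds change. On the left-hand side it stands on the ring carbon bonded to O6; on the right-hand side it stands on the alkene carbon C4, with C1 as the methylene end. The chlorine of the 4-chlorophenyl member is further off, on the aryl position opposite the bond to C4. Carbon dioxide carries neither group.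

Which member has the lower, that is the more negative, reaction energy is said only for differences above 1.0 kcal/mol; one definition serves both members: right-hand side less left-hand side, taken between the separate, relaxed molecules of the two sides; only the kind of energy changes; level and medium stay B3LYP-D3(BJ)/def2-SVP and the gas phase; neither kind of energy has structures of its own: structures and harmonic frequencies are those of B3LYP-D3(BJ)/def2-SVP; the conditions behind a free energy are an ideal gas at 1 atm for each molecule, and 298.15 K; both reactions split one molecule into two; the entropy gained with the new free motion enters only the free energy, with a minus sign.

In electronic energy, -4.7 kcal/mol is computed as the reaction energy of the cyclopropyl member, -7.5 kcal/mol as that of the 4-chlorophenyl member: the 4-chlorophenyl member is lower in reaction energy by 2.8 kcal/mol.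

In free energy the reaction energy of the cyclopropyl member is -18.8 kcal/mol and that of the 4-chlorophenyl member -20.9 kcal/mol; the two differ by 2.1 kcal/mol, with the 4-chlorophenyl member the lower.

On paper, the 4-chlorophenyl member's reaction forwards and the cyclopropyl member's backwards add up to an exchange, whose energy is the 4-chlorophenyl member's reaction energy less the cyclopropyl member's.

Between electronic energy and free energy the shifts in reaction energy are -14.1 kcal/mol for the cyclopropyl member, -13.4 kcal/mol for the 4-chlorophenyl member; the difference reads -2.8 kcal/mol in electronic energy and -2.1 kcal/mol in free energy and so changes by 0.7 kcal/mol.

From 106 reactions of this class 196 pairs were formed and counted: one reaction energy shifts by 13.7 kcal/mol and a pair's difference by 0.4 kcal/mol (median sizes); in eight pairs out of ten the difference changes by 0.7 kcal/mol at most; a lower member can be named in electronic energy in 140 pairs: in free energy the same member is lower in 133, the other in none, and the call is too close in 7; this pair was itself counted for the class.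

If a further pair from the class is to be judged, carry the difference in electronic energy over unchanged; eight times out of ten the difference in free energy lies within 0.7 kcal/mol of that; of the 140 ranked pairs the ranking survives in 133; one reaction energy alone shifts by 13.7 kcal/mol in the median, at least double the 0.4 kcal/mol of a difference; whether the harmonic treatment is right in itself, these counts do not say.

Carried over unchanged, this pair's difference would be off by 0.7 kcal/mol, within the 0.7 kcal/mol allowed; and the 4-chlorophenyl member keeps the lower reaction energy from electronic energy to free energy.

How often such an estimate holds was counted on some computed cases of the class; for further cases it may hold less often.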